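The forecaster could see the two drawn molecules, the product, the list of bonds that change and the boat shape of the ring at the saddle point; it could see no energy, no length and no bond order. Partner A is `[CH2:9]=[CH:3][CH2:1][B:4](OC)OC`, which bears C1, C3, B4 and C9, and partner B is `C=C[CH:2]=[O:6]`, which bears C2 and O6. In partner A the boron atom B4 carries two methoxy groups and the methylene carbon C1, which is joined through C3 to the terminal carbon C9. In partner B the carbonyl carbon C2 carries a vinyl group and the oxygen O6. The drawn product, `[CH2:1]=[CH:3][CH2:9][C@@H:2](C=C)[O:6][B:4](OC)OC`, shows what has to happen. C9-C2 forms and B4-O6 forms, while C1-B4 breaks. C3-C1 rises to a double bond, C9-C3 drops to a single bond, and O6-C2 drops to a single bond. The six atoms B4, C1, C3, C9, C2 and O6 close the ring of the transition state.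

From these structures the forecaster reasoned that the two methoxy groups would feed lone-pair density into the empty orbital on boron and make it a weak Lewis acid. It reasoned that the contact between boron and oxygen should therefore be poorly developed at the saddle point, and that the carbonyl group would gain only weak activation. The forecaster thought that the vinyl group would reduce the electrophilicity of the carbonyl carbon further. The boat arrangement was expected to cost extra energy against a chair through eclipsing. All of this would push the guessed barrier upward. For the geometry, the forecaster expected the new carbon-carbon contact to stand at a typical distance for a six-membered rearrangement, and it expected the boron-oxygen contact to remain long. The forecaster judged that the boron-carbon bond would be only partly broken and that both new bonds would still be away from their final lengths, so it expected a central transition state.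

The optimised saddle point has a single imaginary frequency of 313i cm-1. Its geometry is taken bond by bond, beginning with the carbon-carbon contact. The structure shows C9-C2 measuring 2.35 Å at the transition state, against C9-C2 measuring 1.55 Å at the product end of the path. For this distance, the blind forecast of 2.20 Å for C9-C2 at the transition state was 0.15 Å too short, which counts as a hit. The contact to boron comes next: the calculation finds B4-O6 measuring 1.50 Å, and the path ends with B4-O6 measuring 1.36 Å at the product end of the path. The blind forecast of 1.80 Å for B4-O6 at the transition state was 0.30 Å too long. The bond that is given up appears with C1-B4 measuring 1.85 Å, and the path starts with C1-B4 measuring 1.59 Å at the reactant end of the path.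

How far has each bond come? Here bond orders are Wiberg bond orders in the IAO basis and charges are IAO charges, at B3LYP-D3(BJ)/def2-SVP. In these terms C9-C2 has covered 29% of the way to its product bond order at the transition state, and B4-O6 has covered 68% of the way to its product bond order. For the third bond, C1-B4 has covered 40% of the way to its product bond order. The motion along the imaginary mode is shared out differently: of the stretching of the three forming and breaking bonds in the imaginary mode, C9-C2 makes up 57%, whereas of the stretching of the three forming and breaking bonds in the imaginary mode, B4-O6 makes up 6%. Across the ring, on average the three forming and breaking bonds stand at 46% of their change in bond order at the transition state. As to where the saddle point lies on the path, the blind forecast that the transition state would be central holds: this is a central transition state.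

The energies remain. By convention, energies are given in electronic energy at M06-2X/def2-TZVP//B3LYP-D3(BJ)/def2-SVP in the gas phase, unless something else is named, and a barrier is counted from the complex of the two partners. The step ends with a reaction energy in electronic energy between the minima at the two ends of the path at M06-2X/def2-TZVP//B3LYP-D3(BJ)/def2-SVP in the gas phase that comes to -37.2 kcal/mol. The climb to the boat saddle point comes out as a barrier of 14.5 kcal/mol in electronic energy above the complex of the two partners at M06-2X/def2-TZVP//B3LYP-D3(BJ)/def2-SVP in the gas phase. Against that value, the blind forecast of 28.0 kcal/mol for the barrier in electronic energy above the complex of the two partners at M06-2X/def2-TZVP//B3LYP-D3(BJ)/def2-SVP in the gas phase was 13.5 kcal/mol too high.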